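How high is the barrier for the labelled ring in this molecule? The answer begins at the drawing. The molecule is `[CH2:7]1[CH2:5][CH2:3][CH2:6][CH2:4][CH:2]1[CH:1]([C@H](C(N1[C@@H](CCC1)C(=O)NCc1nc(N)sc1)=O)NC(=O)OC(C)(C)C)C1CCCCC1`. A carbamate with a tert-butyl group caps the amino acid carbon, which is joined through an amide to a pyrrolidine ring, and that ring leads through a second amide to a methylene group on an aminothiazole. The amino acid carbon also bears C1, and C1 carries a further cyclohexane ring as well as C2. The moving part is the ring C2-C7-C5-C3-C6-C4, closed by the bond between C4 and C2. The step is a cyclohexane ring moving out of its chair. C2 bears the only branch on this ring, and hydrogens fill every other place. Behind both geometries and energies stands the neural network potential OrbMol v2.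

The forecaster began from the ring atoms: C2, C7, C5, C3, C6 and C4 carried only hydrogens apart from the single branch at C2, which pointed to the ordinary cyclohexane inversion path as a baseline. On that path the ring passed a crest where several torsions were forced towards eclipsing, then dropped into a twist-boat that kept part of this torsional strain. The branch was large, since C1 bore a second cyclohexane ring and the crowded amino acid carbon, yet in the starting chair it sat equatorial, away from the axial hydrogens on C5 and C6, while still pressing against the ring hydrogens on C7 and C4. As the ring left the chair, the forecaster reasoned, C2 could take the less distorted part of the crest, with its branch roughly equatorial or isoclinal, and the branch could rotate a little to follow the ring. No large new clash was foreseen, and the barrier was placed near the parent value, perhaps slightly raised by the crowded torsions around the C1-C2 bond. In the twist-boat some strain around C2 might ease while some favourable contact with the neighbouring ring and peptide was lost. These effects looked set to cancel roughly, which left the end point only slightly above the parent value.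

The calculation then followed the labelled ring from its starting form over a crest to its end form. In the chair, C1 on C2 is equatorial. From the chair the ring passes to a twist-boat. In the chair the total pucker of the ring is 0.58 Å, at the top 0.61 Å, in the twist-boat 0.79 Å. Values are gas-phase electronic energy, measured from the starting form. The crossing costs a barrier of 11.4 kcal/mol. The path was followed from a single starting conformer. The guess for the barrier, 10.8 kcal/mol, came out 0.6 kcal/mol too low. The end lies 6.0 kcal/mol above the start. The guess for end minus start, 5.7 kcal/mol, proved 0.3 kcal/mol too low. The potential imitates ωB97M-V in def2-TZVPD. The ring in the twist-boat faces a barrier of 5.4 kcal/mol for the way back. The step stops before the inverted chair, which was not calculated.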